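Look first at what sits around the reacting atoms. In `C[CH2:2][CH3:3]` the carbon C3 is a terminal methyl carbon, bonded to the methylene carbon C2 and carrying H3. In `NN(O)[CH:8]=[O:9]` the carbon C8 is a formyl carbon, double-bonded to O9 and attached to a nitrogen that bears an amino group and a hydroxyl group.

Which bonds have to change? Compare the two sides in `C[CH2:2][CH3:3].NN(O)[CH:8]=[O:9]>>C[CH3:2].NN(O)[CH:8]1[O:9][CH2:3]1`. C3-H3 breaks and C2-C3 breaks. C2-H3 forms, which gives ethane. C3-C8 forms and C3-O9 forms, and C8-O9 drops to a single bond. The second product, `NN(O)C1CO1`, holds a three-membered ring.

What would you expect without a computer? The forecaster reasoned that nothing weakens the bonds of the alkane, so that the saddle point should carry much of the cost of pulling a carbene-like methylene out of a saturated chain. It reasoned that the neighbouring nitrogen donates into the carbonyl group, and that C8 should therefore be a poor electrophile. The forecaster expected a small-ring product above the reactants in energy, and it expected a very high barrier. The forecaster pictured H3 bridging C2 and C3 as the main event, with C3-H3 expected to be stretched but not broken. It thought that the methylene would engage the lone pair on O9, so that C3-C8 should stay long with a small bond order. The cleavage of C3-H3 should then be further along than the formation of C3-C8.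

The saddle point and the energies are the RGD1 data set's: electronic energies at B3LYP-D3/TZVP in the gas phase, each side as the set optimised it, each molecule on its own. The set assigned the saddle point to this reaction with a trained classifier and reports no path followed from it at a DFT level. Bond orders (Wiberg, IAO basis) and IAO charges are ours, at B3LYP-D3(BJ)/def2-SVP on the set's geometries.

How long are the five bonds? The optimised saddle point has lengths of 1.29 Å for C2-H3 and 1.71 Å for C3-C8 and 2.40 Å for C3-O9 and 1.23 Å for C3-H3 and 1.83 Å for C2-C3 at the transition state. For the bond to hydrogen, the forecast of 1.30 Å for C3-H3 was 0.07 Å too long, which counts as a hit. The forecast of 2.30 Å for C3-C8 was 0.59 Å too long.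

How far has each bond come? On the two contacts of C3 with the carbonyl group: C3-C8 stands at 71% of its change in bond order, and C3-O9 stands at 15% of its change in bond order. At the transition state, C3-C8 is further along than C3-O9. For the hydrogen, C3-H3 stands at 54% of its change in bond order at the transition state, and C2-H3 stands at 40% of its change in bond order. The carbon-carbon bond of the alkane comes next: C2-C3 stands at 44% of its change in bond order. As to C3-H3 against C3-C8, the blind forecast that C3-H3 would be further along than C3-C8 at the transition state has the numbers leaning against it: they put C3-C8 ahead, though not by enough on every measure for a firm call. Where does the saddle point stand between the two sides? The transition state is central.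

How high is it? The calculation finds a 96.5 kcal/mol barrier above the separate reactants. On this height, the blind forecast of 105.0 kcal/mol for the barrier was 8.5 kcal/mol too high. Comparing the two sides yields a reaction energy that comes to 32.1 kcal/mol. For the way back you have a 64.5 kcal/mol reverse barrier above the separate products.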